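Three bonds have to change in this reaction, and you can name them straight from the drawing, `O=[N+]([O-])c1ccc([Se@@:6]([CH2:2][CH3:7])=[O:9])cc1>>[CH2:7]=[CH2:2].O=[N+]([O-])c1ccc([Se:6][OH:9])cc1`: H7-O9 forms, H7-C7 breaks and C2-Se6 breaks. Read the left side with me. The starting molecule is `[CH3:7][CH2:2][Se@@:6](=[O:9])c1ccc([N+](=O)[O-])cc1`. Its selenium, Se6, carries three groups: the aryl ring with the nitro group para to selenium, the oxygen O9 through a double bond, and an ethyl chain through C2. C7 is the terminal carbon of that chain, and it bears H7 and two other hydrogens. Note where things stand: H7 is on C7, and Se6 is on C2, the neighbouring carbon.

Now the right side. You find `[CH2:7]=[CH2:2]`, which holds C7 and C2, and C7-C2 rises to a double bond there. Beside it stands `O=[N+]([O-])c1ccc([Se:6][OH:9])cc1`, in which Se6 keeps the aryl ring and O9, Se6-O9 drops to a single bond, and O9 now bears the former H7. So the hydrogen moves from carbon to oxygen, and the two-carbon unit leaves selenium.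

The step drawn here, read from left to right, is a selenoxide syn elimination.

You have the structures, and now we walk from the reactant end to the product end, taking your questions as they come up. To follow the path you need two conventions. The level is B3LYP-D3(BJ)/def2-SVP in the gas phase and the energies are given in electronic energy, unless something else is named; a barrier is counted from the minimum at the reactant end of the path. Also, bond orders are Wiberg bond orders in the IAO basis.

Start on the climb with H7, and with C2 and Se6. 27% into the stretch of the path in which the bonds change, the electronic energy at B3LYP-D3(BJ)/def2-SVP in the gas phase stands at 11.3 kcal/mol above the minimum at the reactant end of the path; H7-O9 is 1.75 Å long (bond order 0.11), H7-C7 is 1.13 Å long (0.83), C2-Se6 is 2.35 Å long (0.67).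

Where does the transition state lie? The transition state lies at 51% of the stretch of the path in which the bonds change. How far have the bond changes come there? Judged by how far the bond changes have come at the transition state, 47% on average (under 40% early, over 60% late), the transition state is central; the per cent of the stretch says where it lies on the way, which is another measure. How high is that point? The calculation puts the climb at a barrier of 18.3 kcal/mol in electronic energy above the minimum at the reactant end of the path at B3LYP-D3(BJ)/def2-SVP in the gas phase. Beside that value stands a barrier of 26.1 kcal/mol in electronic energy above the minimum at the reactant end of the path at ωB97M-V/def2-TZVP//B3LYP-D3(BJ)/def2-SVP in the gas phase.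

Now the two bonds to H7: do H7-C7 and H7-O9 change together, or one after the other? Along the path H7-C7 and H7-O9 change together. And how do those two stand against each other at the transition state? At the transition state, H7-C7 and H7-O9 are about equally far along. Where along the stretch is each of the three bonds half changed? H7-O9 is half changed at 52% of the stretch of the path in which the bonds change; H7-C7 is half changed at 52% of that stretch; C2-Se6 is half changed at 51% of that stretch. The path runs in one stage.

Past the saddle, turn back to H7 on O9, and to C2 and Se6. 76% into the stretch of the path in which the bonds change, the electronic energy at B3LYP-D3(BJ)/def2-SVP in the gas phase stands at 6.3 kcal/mol above the minimum at the reactant end of the path; H7-O9 is 1.00 Å long (bond order 0.76), H7-C7 is 1.78 Å long (0.10), C2-Se6 is 2.66 Å long (0.14). The point at 76% of that stretch is not the path's end: its energy stands 9.7 kcal/mol above the minimum at the product end of the path. The step as drawn has a reaction energy of -3.4 kcal/mol in electronic energy between the minima at the two ends of the path at B3LYP-D3(BJ)/def2-SVP in the gas phase.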